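Let us look at a case through the eyes of somebody who had to commit in advance. The forecaster had the two structures, the bonds that change, the level and the medium in front of it. It had no number from the calculation: no energy, no length, no bond order. You start from the same place. Here is the step as drawn: `COC(=O)[c:9]1o[cH:1][cH:6][cH:5]1.c1cc(C[CH:7]=[O:2])co1>>COC(=O)[C@@:9]12O[C@@H:1]([CH:6]=[CH:5]1)[O:2][C@H:7]2Cc1ccoc1`. The step drawn here, read from left to right, is a hetero-Diels-Alder reaction of a diene with a heterodienophile. Partner A is `COC(=O)[c:9]1[cH:5][cH:6][cH:1]o1`, which bears C1, C5, C6 and C9, and partner B is `[O:2]=[CH:7]Cc1ccoc1`, which bears O2 and C7.

What can you read off these drawings? In partner A, C9 is the ring carbon that bears the ester group, C1 is the other carbon bonded to the ring oxygen, and C5 and C6 lie between them. In partner B, C7 is the aldehyde carbon and O2 is its oxygen, and a methylene links C7 to a further five-membered ring. Two bonds form, C9-C7 and C1-O2. C7-O2 drops to a single bond. C9-C5 and C6-C1 drop to single bonds, and C5-C6 rises to a double bond. The new ring runs through C9, C5, C6, C1, O2 and C7, and the oxygen of partner A's ring ends up as a bridge between C9 and C1.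

What would somebody make of that with no computer at hand? The forecaster reasoned that giving up the intact ring of partner A would cost energy. It reasoned that trading a carbonyl double bond for a single bond would cost more, and that the lost translational and rotational freedom would add an entropic price. The forecaster concluded that this bill should show up in the free-energy barrier, and that the transition state would be late. The forecaster thought a contact between a ring carbon and a carbonyl carbon would be the stronger interaction. It expected C9-C7 to be the shorter forming bond and C1-O2 to be noticeably longer.

Now to the calculation, one item at a time. Begin at the saddle point, which has a single imaginary frequency of 525i cm-1. Along the path the bonds change in one stage. The reacting atoms there form a ring of six atoms, and the path is endo.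

How long is the new carbon-carbon bond? The optimised structure has a C9-C7 distance of 1.59 Å at the product end of the path and a C9-C7 distance of 1.86 Å at the transition state. The forecast of 2.05 Å for C9-C7 is 0.19 Å longer than the calculated value. And the carbon-oxygen bond? In the calculation it comes with a C1-O2 distance of 1.46 Å at the product end of the path and a C1-O2 distance of 1.92 Å at the transition state. The forecast of 2.30 Å for C1-O2 is 0.38 Å longer than the calculated value.

Lengths are one measure, and bond orders are another. Here by bond order is meant the Wiberg bond order in the IAO basis, by charge the IAO charge, at B3LYP-D3(BJ)/def2-SVP. How far have the two forming bonds come? The saddle point has C9-C7 with a bond order of 0.59 at the transition state and C1-O2 with a bond order of 0.43. C9-C7 has made 65% of its change in bond order, and C1-O2 has made 48% of its change in bond order. What of the bonds that were there from the start? The ring of partner A shows C5-C6 with a bond order of 1.65, C9-C5 with a bond order of 1.15 and C6-C1 with a bond order of 1.20. The carbonyl of partner B shows C7-O2 with a bond order of 1.30. The pair of forming bonds has a synchronicity of 0.85 at the transition state. On average the two forming bonds stand at 56% of their change in bond order at the transition state. The blind forecast that the transition state would be late does not hold: this is a central transition state.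

Now the energies. Energies are given in free energy (harmonic, 1 atm) at ωB97M-V/def2-TZVP//B3LYP-D3(BJ)/def2-SVP in the gas phase and a barrier is counted from the separated molecules, unless something else is named. For the whole step the calculation has a reaction energy that comes to 21.4 kcal/mol between the separate, relaxed molecules of the two sides, in free energy (harmonic, 1 atm) at ωB97M-V/def2-TZVP//B3LYP-D3(BJ)/def2-SVP in the gas phase. Which frontier orbitals stand closest across the two partners? The gap from the HOMO of partner B to the LUMO of partner A at B3LYP-D3(BJ)/def2-SVP, 5.0 eV, is smaller than the gap from the HOMO of partner A to the LUMO of partner B at B3LYP-D3(BJ)/def2-SVP, 5.9 eV. Which way has charge gone by the saddle point? Partner A has given up 0.24 e of charge at the transition state, and partner B has taken up 0.24 e of charge at the transition state. What does the climb consist of, if you split it into bending the partners and letting them interact? The 33.6 kcal/mol of electronic energy to distort partner A, the 21.7 kcal/mol of electronic energy to distort partner B and the electronic interaction energy of -32.6 kcal/mol between them add up to the barrier of 22.7 kcal/mol in electronic energy above the separated molecules at B3LYP-D3(BJ)/def2-SVP in the gas phase. For the barrier in free energy you get a barrier of 39.0 kcal/mol above the separated molecules, in free energy (harmonic, 1 atm) at ωB97M-V/def2-TZVP//B3LYP-D3(BJ)/def2-SVP in the gas phase. The blind forecast of 34.0 kcal/mol for the barrier in free energy (harmonic, 1 atm) above the separated molecules at ωB97M-V/def2-TZVP//B3LYP-D3(BJ)/def2-SVP in the gas phase lies 5.0 kcal/mol under the calculated value.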